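In the reaction `COC[N+:4]([BH-:9](C)C)=[CH2:6]>>COC[N:4]([B:9](C)C)[CH3:6]`, H9-C6 forms and B9-H9 breaks. The step drawn here, read from left to right, is a hydride shift from boron to carbon in the Lewis adduct of a borane and an imine. The step starts from the Lewis adduct of the borane and the imine, and the B-N bond stays; the saddle point and the path are computed here for that adduct alone, in the gas phase. In the reactant, N4 carries a formal positive charge and B9 a formal negative charge. N4 bears a methoxymethyl group, is bonded to B9, and is joined by a double bond to C6, a methylene end. B9 bears two methyl groups and H9, the hydrogen that shifts. H9 passes from B9 to C6. C6-N4 drops to a single bond, and C6, now holding three hydrogens, is a methyl group on N4. In the product, both formal charges are gone, and B9 has three bonds, to two methyl carbons and to N4. The zero of every barrier is the reactant at its lowest located minimum; the structures are the gas-phase ones throughout, and a solvent model is laid on them in single-point calculations; all barriers rest on electronic energies from B3LYP-D3(BJ)/def2-SVP. In the gas phase this step's barrier is 28.7 kcal/mol; in a conductor-like polarizable continuum model of toluene it is 29.8 kcal/mol: a change of +1.1 kcal/mol. Among the steps counted for the class, 108 in all, the barrier shifts by a median of +1.4 kcal/mol, in eight of ten steps by +1.0 kcal/mol to +1.8 kcal/mol; this step, itself counted, lies within that span. When a further step of the class is taken up, add 1.4 kcal/mol to its barrier in the gas phase to estimate the one in the conductor-like model of toluene, the margin being 0.4 kcal/mol, the farthest that the span runs from its median; the margin speaks of the shift alone and leaves open whether the continuum model is right. Worked through for this step, 28.7 kcal/mol plus 1.4 kcal/mol equals 30.1 kcal/mol; in the conductor-like model of toluene the calculation finds 29.8 kcal/mol, and that leaves 0.3 kcal/mol, inside the margin; had nothing been added, 1.1 kcal/mol would lie between the two.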